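`CO/[CH:8]=[CH:1]/[C:4](c1ccccc1)=[CH:2]\[CH3:5]`

Two bonds to settle. H5-C8 forms and H5-C5 breaks. I write the step down as drawn: `CO/[CH:8]=[CH:1]/[C:4](c1ccccc1)=[CH:2]\[CH3:5]>>CO[CH2:8]/[CH:1]=[C:4](/c1ccccc1)[CH:2]=[CH2:5]`. As drawn, from left to right, this step is a [1,5]-sigmatropic hydrogen shift.

Now I read the chain atom by atom. C5 is a methyl carbon, and it carries H5. C5 is joined to C2. C2 is double-bonded to C4. C4 carries the phenyl group and is joined to C1. C1 is double-bonded to C8. C8 carries the methoxy group. That makes a chain of five carbons, C5, C2, C4, C1 and C8, with H5 on one end and its new partner on the other. The two ends differ: C5 carries only hydrogens, and C8 carries an oxygen.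

Next, the drawn product. C8 now holds the former H5 and the methoxy group. C5 has become a methylene end. So the double bonds have to shift along the chain. C5-C2 rises to a double bond. C4-C1 rises to a double bond. C2-C4 drops to a single bond. C1-C8 drops to a single bond. The phenyl group stays on C4. The oxygen of the methoxy group stays bonded to C8.

I have the structures down, and I commit to them. What I lack is numbers. So I go along the path, from the reactant end to the product end, and I take each thing in turn.

The setting, unless another is named: electronic energy, B3LYP-D3(BJ)/def2-SVP, the gas phase, with a barrier measured from the minimum at the reactant end of the path. Charges are IAO charges and bond orders are Wiberg bond orders in the IAO basis.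

The bonds to look at are H5-C5 and H5-C8. 27% of the way along the stretch of the path in which the bonds change, the electronic energy at B3LYP-D3(BJ)/def2-SVP in the gas phase lies 27.3 kcal/mol above the minimum at the reactant end of the path; H5-C8 measures 1.75 Å (bond order 0.14), H5-C5 measures 1.16 Å (0.80).

Now the saddle point. Where does the transition state lie? The transition state lies at 50% of the stretch of the path in which the bonds change.

How high is the barrier for carrying H5 from C5 to C8? The calculation gives a 38.1 kcal/mol barrier at B3LYP-D3(BJ)/def2-SVP in the gas phase, in electronic energy, above the minimum at the reactant end of the path. Beside it stands a 42.0 kcal/mol barrier at ωB97M-V/def2-TZVP//B3LYP-D3(BJ)/def2-SVP in the gas phase, in electronic energy, above the minimum at the reactant end of the path.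

How far have the bond changes come at the transition state? Judged by how far the bond changes have come at the transition state, 53% on average (under 40% early, over 60% late), the transition state is central; the per cent of the stretch says where it lies on the way, which is another measure. Along the path the bonds change in one stage.

I look at H5-C8 and H5-C5 once more, on the other side of the transition state. 94% of the way along the stretch of the path in which the bonds change, the electronic energy at B3LYP-D3(BJ)/def2-SVP in the gas phase lies 23.6 kcal/mol above the minimum at the reactant end of the path; H5-C8 measures 1.11 Å (bond order 0.87), H5-C5 measures 1.96 Å (0.06).

From the point at 94% of that stretch the energy has 13.1 kcal/mol yet to fall to the minimum at the product end of the path. The calculation arrives at a reaction energy of 10.5 kcal/mol at B3LYP-D3(BJ)/def2-SVP in the gas phase, in electronic energy, between the minima at the two ends of the path.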